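A claim about a mechanism is worth nothing until each part of it has been checked, so the structures come first. Take the reactant end of the path and the reaction as drawn: `Cl[C:7]1=[C:9](c2ccccc2)[CH2:3][C:2](=[O:5])[CH2:8]1>>[O+:5]#[C-:2].Cl[C:7](=[CH2:8])[C:9](c1ccccc1)=[CH2:3]`. The step drawn here, read from left to right, is a cheletropic loss of carbon monoxide from a cyclic ketone to a diene.

What does the left-hand side hold? It holds a five-membered ring made of C2, C3, C9, C7 and C8. C2 carries the carbonyl oxygen O5 and is bonded to the two methylene carbons C3 and C8. C7 bears the chlorine, C9 bears the phenyl ring, and the ring's double bond joins C7 and C9. The right-hand side holds two molecules: carbon monoxide, made of C2 and O5, and an open diene with C8 doubly bonded to C7, C7 singly bonded to C9, and C9 doubly bonded to C3.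

Which bonds have to change? C8-C2 and C3-C2 both break, so C2 and O5 leave the ring as one unit. C8-C7 rises to a double bond, C9-C3 rises to a double bond, and C7-C9 drops to a single bond. C2-O5 is drawn double in the ketone and triple in carbon monoxide. C7 keeps its chlorine and C9 keeps its phenyl ring on both sides.

The drawing settles which atoms are joined at the two ends, and nothing more. What has to be known beyond it? How high is the barrier? Where on the path does the transition state lie? Do C8-C2 and C3-C2 change together, or one after the other?

Any number needs its convention. The level is B3LYP-D3(BJ)/def2-SVP in the gas phase and the energies are given in electronic energy, unless something else is named; a barrier is counted from the minimum at the reactant end of the path. Bond orders are Wiberg bond orders in the IAO basis.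

The two bonds to C2 are the ones to watch, and the first place to look at them is near the start of the stretch. At 3% of the stretch of the path in which the bonds change the electronic energy at B3LYP-D3(BJ)/def2-SVP in the gas phase is 20.4 kcal/mol above the minimum at the reactant end of the path, with C8-C2 at 1.62 Å (bond order 0.89), C3-C2 at 1.57 Å (0.92).

Next comes the question of shape: in how many stages do the bonds change? Along the path the bonds change in one stage. And where is the saddle point placed? The transition state comes at 52% of the stretch of the path in which the bonds change, and judged by how far the bond changes have come, the transition state is central.

How high does that saddle point stand? The calculation gives a 56.6 kcal/mol barrier in electronic energy above the minimum at the reactant end of the path at B3LYP-D3(BJ)/def2-SVP in the gas phase. The same saddle point carries a 57.5 kcal/mol barrier in electronic energy above the minimum at the reactant end of the path at ωB97M-V/def2-TZVP//B3LYP-D3(BJ)/def2-SVP in the gas phase.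

A sceptic still wants the timing of the two breaking bonds, taken one at a time. C8-C2 reaches half of its change at 46% of the stretch of the path in which the bonds change, and C3-C2 reaches half of its change at 49% of that stretch. At the transition state, C8-C2 and C3-C2 are about equally far along.

What remains of the two bonds to C2 once the path has passed the saddle point? At 75% of the stretch of the path in which the bonds change the electronic energy at B3LYP-D3(BJ)/def2-SVP in the gas phase is 49.5 kcal/mol above the minimum at the reactant end of the path, with C8-C2 at 2.42 Å (bond order 0.14), C3-C2 at 2.36 Å (0.16). At 75% of that stretch the path is not yet at its end: the energy there lies 18.9 kcal/mol above the minimum at the product end of the path. The step as a whole has a 30.6 kcal/mol reaction energy in electronic energy between the minima at the two ends of the path at B3LYP-D3(BJ)/def2-SVP in the gas phase. With the geometries unchanged, a better level, ωB97M-V/def2-TZVP, gives this step a reaction energy of +24.9 kcal/mol.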